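The question asks which bonds change in the step below and what barrier the calculation assigns to it. The step as drawn is `CC[N-:2]/[N+:9](C)=[N:3]/C.FC(F)[C:4]#[CH:7]>>CC[N:2]1[N:9](C)[N:3](C)[CH:7]=[C:4]1C(F)F`. As drawn, from left to right, this step is a 1,3-dipolar cycloaddition of an azimine to an alkyne. The azimine is a chain of three nitrogens. N2 at one end carries an ethyl group and a formal negative charge; the central N9 carries a methyl group and a formal positive charge; N3 at the other end carries a methyl group and is double-bonded to N9. The alkyne is a terminal one: C4 carries a difluoromethyl group, and C7 carries one hydrogen. Two bonds form: N3-C7 joins the methyl-bearing end of the chain to the hydrogen-bearing carbon, and N2-C4 joins the ethyl-bearing end to the carbon with the difluoromethyl group. The N3-N9 double bond drops to a single bond, and the C7-C4 triple bond drops to a double bond. At the saddle point the reacting atoms form a ring of five atoms. The product is drawn with no formal charges, and N9 in it is a neutral nitrogen with three single bonds. The level is B3LYP-D3(BJ)/def2-SVP throughout, and the kind of energy is electronic; every barrier is taken from the separated molecules; no structure was relaxed in a solvent model: each such model acts on the gas-phase geometries as they are. From the gas phase to a conductor-like polarizable continuum model of toluene this step's barrier goes from 9.3 kcal/mol to 10.9 kcal/mol, a shift of +1.6 kcal/mol with the change of medium. Taking the 406 counted steps of the class together, eight of ten shifts lie from +0.8 kcal/mol to +3.3 kcal/mol, around a median of +2.0 kcal/mol; this step belongs to those counted and lies within that span. As for a further step of this class, its barrier in the gas phase plus 2.0 kcal/mol stands for the one in the conductor-like model of toluene, in most cases within 1.3 kcal/mol (so far does the span reach from its median); that margin is on the change of medium alone; with 1.3 kcal/mol of margin on 2.0 kcal/mol, eight cases of ten share the sign of the shift, while its size runs from +0.8 kcal/mol to +3.3 kcal/mol. With this step's own numbers the rule reads 9.3 kcal/mol plus 2.0 kcal/mol, or 11.3 kcal/mol; the barrier computed in the conductor-like model of toluene is 10.9 kcal/mol, a distance of 0.4 kcal/mol, inside the margin; without the 2.0 kcal/mol of the rule the gap is 1.6 kcal/mol.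

How often such an estimate holds was counted on some computed cases of the class; for further cases it may hold less often.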